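Which groups sit on or next to the reacting atoms? You can read that off the drawing: `C[C:2](=[O:3])[CH:7]=[C:4]=[O:6].C[Si](C)(C)[C:10]#[CH:9]>>C[Si](C)(C)[c:10]1[o:3][c:2](C)[cH:7][c:4](=[O:6])[cH:9]1`. The step drawn here, read from left to right, is a [4+2] cycloaddition of an alpha-oxoketene with an alkyne to a 4H-pyran-4-one.

Take the alpha-oxoketene on the left. Its ketone carbon C2 carries a methyl group and is double-bonded to O3, and C7, which carries a hydrogen, links C2 to the ketene carbon C4. Now the alkyne: what sits on its two carbons? You find the trimethylsilyl group on C10 and a hydrogen on C9. The product is one molecule, with a six-membered ring of O3, C10, C9, C4, C7 and C2. Which bonds are new? Two bonds form: O3-C10 joins the ketone oxygen to the alkyne carbon that bears silicon, and C4-C9 joins the ketene carbon to the alkyne carbon that bears hydrogen. And which bonds are gone? As drawn, no bond breaks outright, but you can see four bonds change type. O3-C2 drops to a single bond, and C7-C4 drops to a single bond as well. C2-C7 rises to a double bond, and C10-C9 drops from a triple to a double bond.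

A single level serves throughout, B3LYP-D3(BJ)/def2-SVP in the gas phase, for geometries and harmonic frequencies too; in this class two molecules become one; both reaction energies are taken between the separate, relaxed molecules of the two sides, the reactant side's energy being taken off the product side's. In electronic energy the reaction energy is -56.6 kcal/mol, with zero-point energy -51.3 kcal/mol: this step's correction comes to +5.3 kcal/mol. Zero-point energy is what vibrations hold even at absolute zero; where two molecules join, part of their translation and rotation turns into new vibrations, which add to the product side's zero-point energy. Leaving the class aside and counting all 22,029 computed steps in which two molecules become one, none larger than 28 non-hydrogen atoms, the corrections centre on a median of +4.5 kcal/mol, with four in five between +3.4 kcal/mol and +5.6 kcal/mol; without a class to go by, the estimate is the electronic reaction energy plus 4.5 kcal/mol, give or take 1.1 kcal/mol. That margin comes from the classes counted, most of them cycloadditions, and holds less often outside them. Among 277 counted steps of this class the median correction is +5.6 kcal/mol; +5.1 kcal/mol to +6.2 kcal/mol holds four in five; this step lies inside that range. The reaction energy with zero-point energy of a further step of this class is estimated by its electronic reaction energy plus 5.6 kcal/mol, the margin being 0.6 kcal/mol, as far as that range reaches from the median; neither margin says how accurate a reaction energy is at this level: each measures the spread of the correction. On this step the coarser rule gives -52.1 kcal/mol against -51.3 kcal/mol computed: 0.8 kcal/mol apart, inside the coarser rule's margin of 1.1 kcal/mol. By the class's median, -56.6 kcal/mol plus 5.6 kcal/mol, the estimate for this step is -51.0 kcal/mol: a gap of 0.3 kcal/mol to the computed -51.3 kcal/mol, inside the class's margin of 0.6 kcal/mol; on this step the class's rule is the closer of the two. This step's electronic reaction energy is better taken from ωB97M-V/def2-TZVP, which on the same geometries gives -49.1 kcal/mol.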